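`COc1ccc([C:2]2=[CH:9][S:6][C@@H:3]2C)cc1>>COc1ccc(/[C:2]([CH:9]=[S:6])=[CH:3]\C)cc1`

`C[C@H:3]1[S:6][CH:9]=[C:2]1C(F)F>>C/[CH:3]=[C:2](\C(F)F)[CH:9]=[S:6]`

Each of the two reactions drawn here, read from left to right, is a four-electron ring opening of a 2H-thiete.

The ring is the same in the 4-methoxyphenyl member and the difluoromethyl member: four atoms, C2, C9, S6 and C3, with sulfur between C9 and C3 and a double bond between C2 and C9. C3 is a stereocentre carrying a methyl group and a hydrogen, and C9 carries a hydrogen. The change to the ring is the same in both as well. S6-C3 breaks, and no new bond forms between atoms that were apart, so the ring opens to a chain. In the same step, C2-C3 rises to a double bond, C9-C2 drops to a single bond, and S6-C9 rises to a double bond. The one group that differs stands on C2: a 4-methoxyphenyl ring in the 4-methoxyphenyl member, a difluoromethyl group in the difluoromethyl member. C2 is itself a reacting atom. It is an end of both C2-C3 and C9-C2, and it is the direct neighbour of C3, the carbon that parts from sulfur. Each product is an open-chain unsaturated thioaldehyde: C9 and S6 form the thioaldehyde end on C2, and C2 and C3 form the alkene, with the methyl group still on C3.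

For either member a barrier is the height above the reactant at its lowest located minimum; all barriers here come from one level, B3LYP-D3(BJ)/def2-SVP, in the gas phase; a gap is called only where it is larger than 1.0 kcal/mol; no structure is optimised anew for the other kind of energy: geometries and harmonic frequencies are those of B3LYP-D3(BJ)/def2-SVP; a free energy here means 298.15 K and an ideal gas at 1 atm for every molecule. The 4-methoxyphenyl member comes to a barrier of 22.3 kcal/mol in electronic energy, the difluoromethyl member to one of 21.3 kcal/mol: the two lie 1.0 kcal/mol apart, too close to call. In free energy one finds a barrier of 20.8 kcal/mol for the 4-methoxyphenyl member and of 19.7 kcal/mol for the difluoromethyl member, a gap of 1.1 kcal/mol with the difluoromethyl member as the lower. From electronic energy to free energy the 4-methoxyphenyl member's barrier moves by -1.5 kcal/mol and the difluoromethyl member's by -1.6 kcal/mol; the gap, the difluoromethyl member's barrier less the 4-methoxyphenyl member's, goes from -1.0 kcal/mol to -1.1 kcal/mol: a move of 0.1 kcal/mol. With 120 pairs of 97 reactions of this class counted, a single barrier moves by a median of 1.2 kcal/mol, the gap of a pair by a median of 0.2 kcal/mol, signs left aside; eight of ten gaps stay within 0.5 kcal/mol; taken over the 76 pairs whose gap is called in electronic energy: the same order in free energy in 73, the other order in none, too close to call in 3; this pair is one of those counted. Should a further pair of this class come up, the gap in free energy is estimated as the gap in electronic energy, plus or minus 0.5 kcal/mol in eight cases of ten; against a gap's 0.2 kcal/mol, a barrier's own median move is 1.2 kcal/mol: twice as much or more; what is counted is what the change of the kind of energy does to a pair's gap, not the error of the harmonic treatment. Worked on this pair: a move of 0.1 kcal/mol, within the allowance of 0.5 kcal/mol; too close to call in electronic energy, the pair's order is called in free energy: the difluoromethyl member has the lower barrier.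

How often such an estimate holds was counted on some computed cases of the class; for further cases it may hold less often.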